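Start with what is drawn. In `C=CC[N+:8](=[CH2:7])[O-:9]` the methylene carbon C7 is doubly bonded to N8, which carries a positive formal charge, an allyl group and the negatively charged O9. In `C[C:1](C=O)=[CH2:4]` the alkene carbon C1 bears a methyl group and an aldehyde group, while C4 is an unsubstituted methylene end. To reach `C=CC[N:8]1[CH2:7][CH2:4][C@@:1](C)(C=O)[O:9]1`, C7-C4 forms and O9-C1 forms, so a ring of five atoms closes. C7-N8 drops to a single bond, and C4-C1 drops to a single bond.

How high is the saddle point of this exo approach, with the aldehyde carbonyl s-cis to the C4-C1 double bond, and against what is the height counted? A convention has to be fixed before any number means anything: energies are given in electronic energy at ωB97M-V/def2-TZVP//B3LYP-D3(BJ)/def2-SVP in the gas phase, unless something else is named, and a barrier is counted from the separated molecules. On that footing the calculation finds a barrier in electronic energy above the separated molecules at ωB97M-V/def2-TZVP//B3LYP-D3(BJ)/def2-SVP in the gas phase that comes to 10.2 kcal/mol.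

What does the vibrational ground state do to it? With that term included, the result is a barrier in electronic energy with zero-point energy above the separated molecules at ωB97M-V/def2-TZVP//B3LYP-D3(BJ)/def2-SVP in the gas phase that comes to 11.6 kcal/mol. Next in line is the enthalpy. The enthalpy of activation is the difference in heat content between the transition state and its reference, thermal terms included. For this step the computed value is a barrier in enthalpy above the separated molecules at ωB97M-V/def2-TZVP//B3LYP-D3(BJ)/def2-SVP in the gas phase that comes to 11.1 kcal/mol.

Which number applies once free energy is asked for? The harmonic treatment yields a barrier in free energy (harmonic, 1 atm) above the separated molecules at ωB97M-V/def2-TZVP//B3LYP-D3(BJ)/def2-SVP in the gas phase that comes to 24.5 kcal/mol. Does the handling of the low modes matter? Treated after Grimme, they lead to a barrier in free energy (low modes after Grimme, 1 atm) above the separated molecules at ωB97M-V/def2-TZVP//B3LYP-D3(BJ)/def2-SVP in the gas phase that comes to 25.0 kcal/mol. And which standard state is meant? The other choice of standard state brings a barrier in free energy (harmonic, 1 M) above the separated molecules at ωB97M-V/def2-TZVP//B3LYP-D3(BJ)/def2-SVP in the gas phase that comes to 22.6 kcal/mol.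

One question remains: from where does the count begin? The two partners form a complex on their way to the saddle point, and that complex is a starting point of its own. Counted from there, the same saddle point has a barrier in electronic energy above the complex of the two partners at ωB97M-V/def2-TZVP//B3LYP-D3(BJ)/def2-SVP in the gas phase that comes to 15.7 kcal/mol.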